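How high is the barrier when a ruthenium hydride delivers its hydrogen to a bicyclic ketone that carries a heteroaryl substituent? The step runs as follows: `CC1(C)[C@@H]2CC[C@@]1(c1nc(-c3ccncc3)no1)[C:5](=[O:1])C2.[RuH2:6]<-1<-2(<-[C-]#[O+])<-[P](CC[NH:4]2CC[P]1(C(C)C)C(C)C)(C(C)C)C(C)C>>CC1(C)[C@@H]2CC[C@@]1(c1nc(-c3ccncc3)no1)[C@H:5]([O-:1])C2.[RuH+:6]<-1<-2(<-[P](C(C)C)(C(C)C)CC[NH:4]2CC[P]1(C(C)C)C(C)C)<-[C-]#[O+]`, with a bicyclic ketone and a ruthenium hydride complex as the partners. What happens here is a hydride transfer from ruthenium to a carbonyl carbon, which gives an ion pair. An arrow in the drawing is a bond whose two electrons come from the ligand. The origin of both geometries and energies is OrbMol v2 (a neural network potential).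

The ketone has a gem-dimethyl bridge and, on the bridgehead carbon beside the carbonyl, an oxadiazole ring that bears a pyridyl group. C5 is the carbonyl carbon and O1 its oxygen. At the start Ru6 carries carbon monoxide and an amine pincer with two diisopropylphosphino arms. The metal also carries H6 and a second hydride without a label, and that second hydride stays on Ru6 in the product half of the drawing. N4, the central nitrogen of the pincer, carries H4. As drawn, C5-H6 forms while Ru6-H6 breaks. The product half has an alkoxide oxygen at O1, a cationic ruthenium centre, and a defined configuration at C5.

The drawing leaves several matters open. Are the two molecules apart or together before H6 moves? How far has H6 travelled at the transition state, and does H4 already reach O1 there? Does the metal let go of H6 entirely, and do the charged partners separate?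

The first question has a direct answer: at the start the two drawn molecules lie together as a single complex. No bond lengths are given for the start and the end, as too few were checked.

The moving hydrogen comes next. C5-H6 stands at 1.63 Å at the saddle point, while Ru6-H6 stands at 1.76 Å at the transition state. At the saddle point the angle Ru6-H6-C5 comes to 149°, and O1-C5 is 1.24 Å at the saddle. Ru6-N4 is 2.19 Å at the saddle. The amine side is the following matter. N4-H4 is 1.02 Å in the transition state, and O1···H4 is 2.04 Å in the transition state. At the saddle point the angle N4-H4-O1 comes to 138°.

The last question remains. At the end H6 still bridges to Ru6, though the drawing shows no bond. At the end H4 is still on N4 and holds O1, and the two ions lie together as a pair.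

The energies complete the account. OrbMol v2 aims to copy ωB97M-V/def2-TZVPD, and a small network trained at this level on similar steps corrected its electronic energies. Zero-point energy is missing from the electronic energies, while a hydrogen moves in this step. Gas-phase electronic energy is meant, counted from the starting minimum. The path crosses a saddle point 10.9 kcal/mol above the start. Only one starting arrangement and conformer of the partners was followed. The second minimum sits 5.5 kcal/mol above the first. The ion pair then faces a barrier of 5.4 kcal/mol for the way back.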